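The step to work through: `C/[N:2]=[C:9](\c1ccc(Cl)cc1)[O:1][C:6](C)=O>>C[N:2]([C:9](c1ccc(Cl)cc1)=[O:1])[C:6](C)=O`. On the left, N2 carries a methyl group and sits double-bonded to C9. C9 also bears the chlorophenyl ring and O1, and O1 bears the acetyl group through C6. On the right, N2 holds the methyl group, C9 and C6, and O1 sits on C9 as a carbonyl oxygen. As drawn, from left to right, this step is a Mumm rearrangement. N2-C6 forms and O1-C6 breaks, while C9-O1 rises to a double bond and C9-N2 drops to a single bond.

The forecaster pictured N2, C9, O1 and C6 bonded in one ring at the transition point. The forecaster reasoned that this ring would be costly. The forecaster also reasoned that the methyl on N2 would leave the lone pair aimed at the acetoxy group, so no prior isomerization would be needed. The forecaster judged that N2 would be a modest nucleophile, in the mistaken belief that its lone pair would be partly delocalized toward the ring and O1; that lone pair in fact lies in the imine plane, orthogonal to the π system. The chlorine should have a small net effect on the barrier. The forecaster expected the step to release energy because an amide-type link should be better stabilized than the starting link. The two carbonyls on N2 should compete for one lone pair, and the forecaster reasoned that this would limit the energy released.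

What follows is electronic energy at ωB97M-V/def2-TZVP on geometries from B3LYP-D3(BJ)/def2-SVP in the gas phase wherever nothing else is named, with each barrier counted from the reactant at its lowest located minimum. For the saddle point itself, the calculation gives a 19.8 kcal/mol barrier in electronic energy above the reactant at its lowest located minimum at ωB97M-V/def2-TZVP//B3LYP-D3(BJ)/def2-SVP in the gas phase. Concerning the barrier, the blind forecast of 32.0 kcal/mol for the barrier in electronic energy above the reactant at its lowest located minimum at ωB97M-V/def2-TZVP//B3LYP-D3(BJ)/def2-SVP in the gas phase came out 12.2 kcal/mol too high.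

Now the kinds of energy, one at a time. With zero-point energy included, the calculation has a 19.1 kcal/mol barrier in electronic energy with zero-point energy above the reactant at its lowest located minimum at ωB97M-V/def2-TZVP//B3LYP-D3(BJ)/def2-SVP in the gas phase. Enthalpy comes to an 18.8 kcal/mol barrier in enthalpy above the reactant at its lowest located minimum at ωB97M-V/def2-TZVP//B3LYP-D3(BJ)/def2-SVP in the gas phase. Free energy stands at a 20.2 kcal/mol barrier in free energy (harmonic, 1 atm) above the reactant at its lowest located minimum at ωB97M-V/def2-TZVP//B3LYP-D3(BJ)/def2-SVP in the gas phase. The same kind of energy at the other standard state comes to a 20.2 kcal/mol barrier in free energy (harmonic, 1 M) above the reactant at its lowest located minimum at ωB97M-V/def2-TZVP//B3LYP-D3(BJ)/def2-SVP in the gas phase.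

The treatment after Grimme gives each vibration an entropy between that of a harmonic oscillator and that of a free rotor, closer to the rotor the softer the vibration, while zero-point energy and enthalpy stay harmonic. Treated that way, the free energy shows a 19.7 kcal/mol barrier in free energy (low modes after Grimme, 1 atm) above the reactant at its lowest located minimum at ωB97M-V/def2-TZVP//B3LYP-D3(BJ)/def2-SVP in the gas phase. Its counterpart at the other standard state shows a 19.7 kcal/mol barrier in free energy (low modes after Grimme, 1 M) above the reactant at its lowest located minimum at ωB97M-V/def2-TZVP//B3LYP-D3(BJ)/def2-SVP in the gas phase.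

Next, same geometries, other levels. The barrier in electronic energy above the reactant at its lowest located minimum in the gas phase, always with the saddle point and the minima on both sides as optimised at B3LYP-D3(BJ)/def2-SVP, comes to 17.2 kcal/mol at B3LYP-D3(BJ)/def2-SVP, 21.9 kcal/mol at M06-2X/6-31G(d), 21.8 kcal/mol at M06-2X/def2-TZVP, 19.5 kcal/mol at ωB97X-D/def2-TZVP and 19.8 kcal/mol at ωB97M-V/def2-TZVP. Taking the shifts in turn, set against B3LYP-D3(BJ)/def2-SVP, M06-2X/6-31G(d)//B3LYP-D3(BJ)/def2-SVP raises the barrier, counted from the reactant at its lowest located minimum, by 4.7 kcal/mol, both in electronic energy in the gas phase. Likewise, set against B3LYP-D3(BJ)/def2-SVP, M06-2X/def2-TZVP//B3LYP-D3(BJ)/def2-SVP raises the barrier, counted from the reactant at its lowest located minimum, by 4.6 kcal/mol, both in electronic energy in the gas phase. Lastly, set against B3LYP-D3(BJ)/def2-SVP, ωB97X-D/def2-TZVP//B3LYP-D3(BJ)/def2-SVP raises the barrier, counted from the reactant at its lowest located minimum, by 2.3 kcal/mol, both in electronic energy in the gas phase.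

That leaves where the step leads. The path shows a -19.1 kcal/mol reaction energy in electronic energy between the minima at the two ends of the path at ωB97M-V/def2-TZVP//B3LYP-D3(BJ)/def2-SVP in the gas phase. It also shows a -20.6 kcal/mol reaction energy in electronic energy between the minima at the two ends of the path at B3LYP-D3(BJ)/def2-SVP in the gas phase. The step has a -16.0 kcal/mol reaction energy in electronic energy between the separate, relaxed molecules of the two sides at ωB97M-V/def2-TZVP//B3LYP-D3(BJ)/def2-SVP in the gas phase. The blind forecast of -15.0 kcal/mol for the reaction energy in electronic energy between the separate, relaxed molecules of the two sides at ωB97M-V/def2-TZVP//B3LYP-D3(BJ)/def2-SVP in the gas phase came out 1.0 kcal/mol too high, which counts as a hit.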